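The bonds to be made and broken, named by their atom labels, stand in this reaction: `C[CH:4]([CH:3]=[O:7])[C:8](N)=O.C[OH:6]>>C[O:6][CH:4](C)[CH:3]([OH:7])[C:8](N)=O`. Sorted by what happens to the bonds, this step stands with steps that start from two molecules, from a public data set, recomputed at one level, in which likewise a carbon-carbon bond forms, a carbon-oxygen bond forms, a hydrogen-oxygen bond forms, a carbon-carbon bond breaks, a hydrogen-oxygen bond breaks and a carbon-oxygen double bond becomes a single bond. For the class it counts which bonds change and which of them share an atom, nothing else in the molecules; no member has more than 10 non-hydrogen atoms.

The carbon partner, `C[CH:4]([CH:3]=[O:7])[C:8](N)=O`, holds an aldehyde and a primary amide on one carbon. That carbon is C4, which carries a methyl group and a hydrogen and is bonded to the aldehyde carbon C3 and the amide carbon C8. C3 carries a hydrogen and its double bond to O7, and C8 carries the amide nitrogen and the amide oxygen. The other molecule is methanol, `C[OH:6]`, whose oxygen O6 carries a methyl group and the hydrogen H6. C4-C8 breaks and C3-C8 forms, a shift of the amide carbon from C4 to C3. O6-H6 breaks and C4-O6 forms, which joins the methanol oxygen to C4 at the site the amide carbon held. H6 ends on O7: O7-H6 forms and C3-O7 drops to a single bond. At the saddle point the reacting atoms form a ring of six atoms. In the product, `C[O:6][CH:4](C)[CH:3]([OH:7])[C:8](N)=O`, C4 bears a methoxy group, a methyl group and a hydrogen, and C3 bears a hydroxyl group, a hydrogen and the amide group.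

In this class two molecules meet at the saddle point; its barriers here are measured from the separated molecules, at B3LYP-D3(BJ)/def2-SVP, on that level's own geometries and harmonic frequencies, each gas ideal at 1 atm, 298.15 K. From electronic to Gibbs free energy a barrier adds three changes: zero-point energy, thermal enthalpy, and entropy times minus the temperature. +11.3 kcal/mol: that is the correction of this step, whose barrier is 51.0 kcal/mol in electronic energy and 62.3 kcal/mol in free energy. Two molecules become one unit at the saddle point, so free motion turns into vibration: the entropy term alone comes to +12.2 kcal/mol. Four in five of 33 counted steps of the class show a correction from +9.7 kcal/mol to +11.7 kcal/mol, median +10.9 kcal/mol; this step's correction lies inside that range. An estimate for a further step of the class: its electronic barrier and 10.9 kcal/mol on top, give or take 1.2 kcal/mol; at least four counted steps in five bear that out. Checked on this step itself: 61.9 kcal/mol from the rule, 62.3 kcal/mol from the calculation, a distance of 0.4 kcal/mol, inside the margin.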